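Which bonds have to be made and which broken in `C/[N+:2]([CH2-:4])=[CH:9]\C#N.CS(=O)(=O)/[CH:1]=[CH:8]/C>>CS(=O)(=O)[C@H:1]1[CH2:4][N:2](C)[C@@H:9](C#N)[C@@H:8]1C`?

As drawn, from left to right, this step is a 1,3-dipolar cycloaddition of an azomethine ylide to an alkene.

Two bonds form, C9-C8 and C4-C1. No bond breaks outright: C8-C1 and N2-C9 each drop to a single bond.

What does the ylide bring to these bonds? It is a chain of three atoms, C4, N2 and C9, with N2 in the middle. N2 carries the formal positive charge and a methyl group. C4 is a methylene end with the formal negative charge, joined to N2 by a single bond. C9 stands at the other end, double-bonded to N2, and bears one hydrogen and a cyano group.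

What does the alkene bring? Its two carbons are C1 and C8, joined by the double bond. C1 bears one hydrogen and a methylsulfonyl group. C8 bears one hydrogen and a methyl group. As drawn, these two groups stand trans across the double bond.

Which end of the ylide meets which carbon of the alkene? The methylene end C4 bonds to C1, the carbon with the sulfonyl group, and the cyano-bearing C9 bonds to C8, the carbon with the methyl group.

What is new in the product? A five-membered ring of C1, C4, N2, C9 and C8, free of formal charges. It carries the methylsulfonyl group on C1, the methyl group on C8, the cyano group on C9 and the methyl group on N2, and C4 is a ring methylene. The product is drawn as one stereoisomer, with stereocentres at C1, C8 and C9.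

What shape does the saddle point of this step take? It is endo.

Geometries from B3LYP-D3(BJ)/def2-SVP; on them electronic energies in the gas phase, barriers from the complex of the two partners. At B3LYP/def2-SVP the saddle point lies 1.0 kcal/mol below the separated molecules and above the complex to which they first bind, 4.8 kcal/mol below them: the barriers here count from that complex. Keep basis-set superposition in mind: with a double-zeta basis, partners that sit close use each other's basis functions, so the complex and the saddle point both come out a few kcal/mol too low relative to the separated molecules.

The barrier of this step: 3.8 kcal/mol at B3LYP/def2-SVP; 1.9 kcal/mol at B3LYP-D3(BJ)/def2-SVP; the move, -1.9 kcal/mol. Of its class 308 steps are computed alike: for them that move has a median of -2.1 kcal/mol, and eight of ten lie between -3.2 kcal/mol and -1.3 kcal/mol: this step lies inside that span. The barrier at B3LYP/def2-SVP with the class's median added came within 1.1 kcal/mol of the barrier at B3LYP-D3(BJ)/def2-SVP in eight of ten or more of these steps: allow for as much on a next step of the class. On this step itself 3.8 kcal/mol with the median added gives 1.7 kcal/mol, 0.2 kcal/mol from the 1.9 kcal/mol at B3LYP-D3(BJ)/def2-SVP: within that allowance; without the median added the miss is 1.9 kcal/mol; this step is itself among the 308 steps counted.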